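Which groups sit on the reacting atoms of `N[N:1](N[CH:5]=[O:9])[CH:6]=O>>N[N:1]1N[CH:5]1[O:9][CH:6]=O`? The reactant is a chain of three nitrogen atoms with N1 in the middle. One end of the chain is a plain amino group. The other end is a nitrogen with one hydrogen, and it bears the formyl carbon C5, whose carbonyl oxygen is O9. N1 itself carries no hydrogen: its third substituent is a second formyl group, attached through C6. Each formyl carbon bears one hydrogen, and each formyl group stands on nitrogen as an amide. Steps of two public data sets, computed anew, with the same pattern of forming, breaking and order-changing bonds between the same elements make up its class.

Which bonds have to change? The formyl group on N1 changes its partner: N1-C6 breaks and C6-O9 forms, so C6 ends up on the oxygen of the other formyl group. N1-C5 forms as well, joining the middle nitrogen to the carbon that stood two bonds away from it. C5-O9 drops to a single bond.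

What shape do the four reacting atoms take at the saddle point? They make up a ring of four atoms, linked N1 to C5, C5 to O9, O9 to C6 and C6 back to N1.

What is new in the product? It holds a ring of three atoms: N1, the nitrogen with its hydrogen, and C5. C5 now bears its hydrogen and O9, and O9 links this ring to the formyl group of C6, as a formate. N1 keeps the amino group.

Geometries from B3LYP-D3(BJ)/def2-SVP; on them electronic energies in the gas phase, barriers from the minimum at the reactant end of the path. +0.4 kcal/mol: by so much this step's barrier moves from M06-2X/def2-TZVP, 65.0 kcal/mol, to ωB97M-V/def2-TZVP, 65.4 kcal/mol. That move has a median of -0.6 kcal/mol in its class (96 steps computed alike) and runs from -2.4 kcal/mol to +0.5 kcal/mol in eight of ten: this step lies inside that span. A next step of this class computed alike: its barrier at M06-2X/def2-TZVP plus the class's median, give or take 1.8 kcal/mol, is what to expect at ωB97M-V/def2-TZVP: it held in eight of ten or more of these steps. For this step the sum is 64.4 kcal/mol and the barrier at ωB97M-V/def2-TZVP 65.4 kcal/mol: 1.0 kcal/mol apart, within the allowance; with nothing added the two barriers lie 0.4 kcal/mol apart; this step is itself among the 96 steps counted.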